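`COc1ccc([C-:1]([CH:9]=[CH2:3])[N+:8]#[C:2]C)cc1>>COc1ccc([C:1]2=[CH:9][CH2:3][C:2](C)=[N:8]2)cc1`

`CO[C-:1]([CH:9]=[CH2:3])[N+:8]#[C:2]C>>CO[C:1]1=[CH:9][CH2:3][C:2](C)=[N:8]1`

The two reactions drawn here belong to one class: read from left to right, each is a 1,5-electrocyclisation of a C-vinyl nitrile ylide.

Same in both: a chain of five reacting atoms, C3, C9, C1, N8, C2, with a methyl group on C2. Each reactant is a nitrile ylide with a vinyl group on C1: C9 and C3 make up the vinyl, C3 being its methylene end, and N8 is triply bonded to C2. Formal charges as drawn: negative on C1, positive on N8. C2-C3 is the one bond that forms, joining the two ends of the chain; no bond breaks. C1-C9 rises to a double bond and C9-C3 drops to a single bond. C2-N8 is drawn triple on the left and double on the right. The one change between the reactions is the group on C1. The 4-methoxyphenyl member has a benzene ring bonded there, with a methoxy group para to C1; the methoxy member has a methoxy group bonded through its oxygen. C1 is an end of C1-C9 and stands two bonds from each end of C2-C3. Each product is neutral and holds a five-membered ring containing one nitrogen. Round the ring: C1, C9, C3 as a methylene, C2 with its methyl, N8.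

Which barrier is the lower is said only for gaps over 1.0 kcal/mol; each structure is the one optimised in the gas phase, with the solvent model added by a single-point calculation; all barriers here are electronic energies from one level, B3LYP-D3(BJ)/def2-SVP; the zero of both barriers is the reactant at its lowest located minimum. In the gas phase the calculation gives 11.3 kcal/mol for the 4-methoxyphenyl member and 10.1 kcal/mol for the methoxy member; between the two lies a gap of 1.2 kcal/mol, the methoxy member being the lower. For the 4-methoxyphenyl member the barrier in a conductor-like polarizable continuum model of toluene is 11.1 kcal/mol, for the methoxy member it is 10.0 kcal/mol, a gap of 1.1 kcal/mol with the methoxy member as the lower. From the gas phase to the conductor-like model of toluene the 4-methoxyphenyl member's barrier moves by -0.2 kcal/mol and the methoxy member's by -0.1 kcal/mol: the gap (the methoxy member's barrier less the 4-methoxyphenyl member's) goes from -1.2 kcal/mol to -1.1 kcal/mol and so moves by 0.1 kcal/mol. Across 112 counted pairs of 98 reactions in this class, a gap moves by 0.1 kcal/mol in the median where a barrier moves by 0.1 kcal/mol (sizes alone), and by 0.3 kcal/mol or less in eight pairs of ten; 57 of the pairs have a gap that is called in the gas phase: in the conductor-like model of toluene the order is kept in 53 of these, turned round in none and too close to call in 4; the count takes in this pair too. Should a further pair of this class come up, the gap in the gas phase stands for the gap in the conductor-like model of toluene, give or take 0.3 kcal/mol in eight cases of ten; a barrier's own median move, 0.1 kcal/mol, does not exceed a gap's 0.1 kcal/mol; these numbers are on the change of medium alone, not on how true the continuum model is. This pair's own move of the gap, 0.1 kcal/mol, lies within the 0.3 kcal/mol that covers eight cases of ten; the order of the two holds, with the methoxy member the lower in the gas phase as in the conductor-like model of toluene.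

How often such an estimate holds was counted on some computed cases of the class; for further cases it may hold less often.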